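Substituents first: in `C[C:6]1=[CH:8][CH2:4][N:2]=[N:5][C@H:9]1C` a methyl group sits on C6, and C9 carries a methyl group and one hydrogen. C9 is bonded to N5 and to C6. C4 is a plain methylene bonded to N2 and C8, and C8 carries one hydrogen. The ring as drawn has six atoms and holds one nitrogen-nitrogen double bond.

The step drawn here, read from left to right, is a retro-Diels-Alder loss of dinitrogen from a 3,6-dihydropyridazine to a diene.

Going across the arrow, C4-N2 and C9-N5 break. C4-C8 rises to a double bond, C6-C9 rises to a double bond, C8-C6 drops to a single bond, and N5-N2 rises to a triple bond. What is left is `N#N` and the diene `C=C/C(C)=C\C`.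

The forecaster reasoned that six electrons would shift around the ring and split it across both carbon-nitrogen bonds at once. It reasoned that this concerted split should keep the barrier below that of any stepwise cleavage. The forecaster thought the methyl groups on C6 and C9 should stabilise the partly formed double bonds and lower the barrier relative to the parent ring. For the whole step, the forecaster reasoned that two carbon-nitrogen single bonds and a nitrogen-nitrogen double bond would be traded for a nitrogen-nitrogen triple bond and one extra carbon-carbon pi bond in a conjugated diene. That trade was expected to release energy. It reasoned that the stability of the new triple bond should drive the step.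

Now the energies. The level is ωB97M-V/def2-TZVP//B3LYP-D3(BJ)/def2-SVP in the gas phase and the energies are given in electronic energy, unless something else is named; a barrier is counted from the reactant at its lowest located minimum.

For the climb, the calculation has a barrier in electronic energy above the reactant at its lowest located minimum at ωB97M-V/def2-TZVP//B3LYP-D3(BJ)/def2-SVP in the gas phase that comes to 17.7 kcal/mol. The blind forecast of 24.0 kcal/mol for the barrier in electronic energy above the reactant at its lowest located minimum at ωB97M-V/def2-TZVP//B3LYP-D3(BJ)/def2-SVP in the gas phase came out 6.3 kcal/mol too high.

A second starting point is on hand. The climb then comes out as a barrier in electronic energy above the minimum at the reactant end of the path at ωB97M-V/def2-TZVP//B3LYP-D3(BJ)/def2-SVP in the gas phase that comes to 17.7 kcal/mol.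

Next, the same saddle point at other levels. On the geometries optimised at B3LYP-D3(BJ)/def2-SVP, the saddle point's and those of the minima on both sides, the barrier in electronic energy above the reactant at its lowest located minimum in the gas phase comes to 13.8 kcal/mol at B3LYP-D3(BJ)/def2-SVP, 18.3 kcal/mol at PBE0-D3(BJ)/def2-SVP, 20.2 kcal/mol at ωB97X-D/def2-SVP, 18.4 kcal/mol at ωB97X-D/def2-TZVP and 17.7 kcal/mol at ωB97M-V/def2-TZVP. Taking the geometry's own level as the reference, in electronic energy in the gas phase, the change from B3LYP-D3(BJ)/def2-SVP to PBE0-D3(BJ)/def2-SVP//B3LYP-D3(BJ)/def2-SVP raises the barrier, counted from the reactant at its lowest located minimum, by 4.4 kcal/mol. Likewise, in electronic energy in the gas phase, the change from B3LYP-D3(BJ)/def2-SVP to ωB97X-D/def2-SVP//B3LYP-D3(BJ)/def2-SVP raises the barrier, counted from the reactant at its lowest located minimum, by 6.4 kcal/mol. And in electronic energy in the gas phase, the change from B3LYP-D3(BJ)/def2-SVP to ωB97X-D/def2-TZVP//B3LYP-D3(BJ)/def2-SVP raises the barrier, counted from the reactant at its lowest located minimum, by 4.6 kcal/mol.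

For the step as a whole, the answer is a reaction energy in electronic energy between the separate, relaxed molecules of the two sides at ωB97M-V/def2-TZVP//B3LYP-D3(BJ)/def2-SVP in the gas phase that comes to -35.5 kcal/mol. The blind forecast of -46.0 kcal/mol for the reaction energy in electronic energy between the separate, relaxed molecules of the two sides at ωB97M-V/def2-TZVP//B3LYP-D3(BJ)/def2-SVP in the gas phase came out 10.5 kcal/mol too low.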